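What barrier, what lengths of the two forming bonds and what kind of transition state belong to the step `C[CH:6]=[N+:1]=[N-:5].CCO[C:2](C)=[CH2:9]>>CCO[C@:2]1(C)[C@H:6](C)[N:1]=[N:5][CH2:9]1`?

The forecaster could see the structures, the bonds that change, the level and the medium; it could see no number of the calculation. The step drawn here, read from left to right, is a 1,3-dipolar cycloaddition of a diazo compound to an alkene. Partner A is `C[CH:6]=[N+:1]=[N-:5]`, which bears N1, N5 and C6, and partner B is `[CH2:9]=[C:2](C)OCC`, which bears C2 and C9.

The drawn structures give the following frame. In partner A the chain C6, N1, N5 carries a methyl group on C6. In partner B a double bond joins C2 and C9; C2 bears a methyl group and an ethoxy group, and C9 is the methylene end. C6-C2 and N5-C9 form, and the product holds a ring of five atoms: C2, C6, N1, N5 and C9. C6-N1 drops to a single bond, and C2-C9 drops to a single bond as well.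

The forecaster reasoned that C6 was the nucleophilic end of partner A and that C2 was the electrophilic carbon of partner B. It expected this pairing to lead, with C6-C2 the shorter of the two forming bonds and N5-C9 lagging. The forecaster thought the groups on C6 and C2 would keep that bond from becoming very short. The forecaster judged the orbital match of the two partners to be moderate, and it reasoned that uniting two molecules would carry a large entropy cost. The forecaster inferred its free-energy barrier from these points. The transition state should be central, with both forming bonds still extended.

Now to the calculation, starting with the geometry. The optimised transition state has a C6-C2 distance of 2.22 Å at the transition state; the forecast of 2.25 Å for C6-C2 came out 0.03 Å too long, which counts as a hit. At the nitrogen end, the same structure has an N5-C9 distance of 2.24 Å. The forecast of 2.50 Å for N5-C9 came out 0.26 Å too long. For scale, the path ends with a C6-C2 distance of 1.55 Å at the product end of the path and an N5-C9 distance of 1.48 Å. Along the path the bonds change in one stage.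

By bond order is meant the Wiberg bond order in the IAO basis, by charge the IAO charge, at B3LYP-D3(BJ)/def2-SVP. The bond order of C6-C2 at the transition state, 0.35, and that of N5-C9, 0.34, are about the same, and the structure has a synchronicity of 0.96 at the transition state. Within the partners, the transition state has a C6-N1 bond order of 1.24 at the transition state, a C2-C9 bond order of 1.48 and an N1-N5 bond order of 2.26. C6-C2 stands at 38% of its change in bond order, and N5-C9 stands at 34% of its change in bond order. On average the two forming bonds stand at 36% of their change in bond order. As to the look of the transition state, the blind forecast that the transition state would be central does not hold: this is an early transition state.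

Charge moves between the partners as well: partner A has given up 0.04 e of charge at the transition state, and partner B has taken up 0.04 e of charge at the transition state. Atom by atom, the carbon of the diazo unit shows -0.23 e on C6 at the reactant end of the path and -0.13 e on C6 at the transition state. The terminal nitrogen shows -0.18 e on N5 at the reactant end of the path and -0.10 e on N5 at the transition state. The frontier orbitals of the separate partners come next. The gap from the HOMO of partner A to the LUMO of partner B at B3LYP-D3(BJ)/def2-SVP, 6.7 eV, is larger than the gap from the HOMO of partner B to the LUMO of partner A at B3LYP-D3(BJ)/def2-SVP, 4.9 eV.

The energies remain. The setting, unless another is named: free energy (low modes after Grimme, 1 atm), ωB97M-V/def2-TZVP//B3LYP-D3(BJ)/def2-SVP, the gas phase, with a barrier measured from the separated molecules. Reaching the saddle point costs each partner a distortion: the electronic distortion energy of partner A at B3LYP-D3(BJ)/def2-SVP in the gas phase, 22.5 kcal/mol, is larger than that of partner B, 11.1 kcal/mol. Against this stands an electronic interaction energy of -16.7 kcal/mol between the two distorted partners at the transition state at B3LYP-D3(BJ)/def2-SVP in the gas phase. The step as a whole has a -15.1 kcal/mol reaction energy at ωB97M-V/def2-TZVP//B3LYP-D3(BJ)/def2-SVP in the gas phase, in free energy (low modes after Grimme, 1 atm), between the separate, relaxed molecules of the two sides. For the climb, the calculation gives a barrier of 17.0 kcal/mol at B3LYP-D3(BJ)/def2-SVP in the gas phase, in electronic energy, above the separated molecules. The barrier that the question asks for is a barrier of 35.9 kcal/mol at ωB97M-V/def2-TZVP//B3LYP-D3(BJ)/def2-SVP in the gas phase, in free energy (low modes after Grimme, 1 atm), above the separated molecules. The blind forecast of 29.0 kcal/mol for the barrier in free energy (low modes after Grimme, 1 atm) above the separated molecules at ωB97M-V/def2-TZVP//B3LYP-D3(BJ)/def2-SVP in the gas phase came out 6.9 kcal/mol too low.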